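Start with what is drawn. In `[CH3:2][n:4]1[cH:5][cH:8][n:9][cH:1]1` a methyl group sits on the ring nitrogen N4 of a five-membered ring, and its carbon is C2. Next to N4 in the ring stands C1, a carbon that carries one hydrogen and lies between the two nitrogens N4 and N9. The step moves the alkyl group over by one position: C2-N4 breaks and C2-C1 forms, giving `[CH3:2][CH:1]1[N:9]=[CH:8][CH:5]=[N:4]1`, where C1 is a saturated carbon. The second reaction, from `C[CH2:2][n:4]1[cH:5][cH:8][n:9][cH:1]1` to `C[CH2:2][CH:1]1[N:9]=[CH:8][CH:5]=[N:4]1`, is the same shift with one hydrogen on C2 replaced by a methyl group. The change therefore sits directly on the migrating carbon, the one atom that takes part in both the breaking and the forming bond.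

The forecaster pictured C2 bridging N4 and C1 on the way over, and it reasoned that the migrating carbon would carry some positive character there. It argued that an extra alkyl group on C2 should help to carry that charge. The forecaster assumed that reactant and product would feel the extra methyl to a like degree, so the effect should show up at the bridged arrangement alone. The forecaster expected the methyl member to have the lower barrier, by a small margin.

For what comes next, energies are given in electronic energy at ωB97M-V/def2-TZVP//B3LYP-D3(BJ)/def2-SVP in the gas phase, unless something else is named, and a barrier is counted from the minimum at the reactant end of the path. On the direction, the blind forecast that the methyl member would have the lower barrier holds: the barrier in electronic energy above the minimum at the reactant end of the path at ωB97M-V/def2-TZVP//B3LYP-D3(BJ)/def2-SVP in the gas phase for the methyl member, 58.6 kcal/mol, is lower than that for the hydrogen member, 60.2 kcal/mol. As to size: the blind forecast of 2.0 kcal/mol for the gap by which the methyl member would lie below the other, both barriers taken in electronic energy above the minimum at the reactant end of the path at ωB97M-V/def2-TZVP//B3LYP-D3(BJ)/def2-SVP in the gas phase, came out 0.4 kcal/mol too large, which counts as a hit. Put as one difference, the barrier in electronic energy above the minimum at the reactant end of the path at ωB97M-V/def2-TZVP//B3LYP-D3(BJ)/def2-SVP in the gas phase of the methyl member lies 1.6 kcal/mol below that of the hydrogen member.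

Now to the two saddle points, bond by bond. The added group stands on C2. The bond that lets C2 go is C2-N4, and in the optimised structures C2-N4 at the transition state of the methyl member, 2.05 Å, is longer than that bond at the transition state of the hydrogen member, 1.93 Å. For the degree of change, the bond orders are of Wiberg's kind, in the IAO basis, at B3LYP-D3(BJ)/def2-SVP. By that count, the share of its change in bond order that C2-N4 has made at the transition state of the hydrogen member, 56%, is smaller than that at the transition state of the methyl member, 62%. The partner bond is the new one to the ring carbon, where C2-C1 at the transition state of the hydrogen member, 1.96 Å, is shorter than that bond at the transition state of the methyl member, 2.10 Å. In bond-order terms, the share of its change in bond order that C2-C1 has made at the transition state of the methyl member, 38%, is smaller than that at the transition state of the hydrogen member, 44%. Within the ethyl case itself, at the transition state of the methyl member, C2-C1 is less advanced than C2-N4. On the position along the path, the transition state is central in both members. At the product end, the reaction energy in electronic energy between the minima at the two ends of the path at ωB97M-V/def2-TZVP//B3LYP-D3(BJ)/def2-SVP in the gas phase for the methyl member, 12.6 kcal/mol, is higher than that for the hydrogen member, 10.8 kcal/mol.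

And the distance from the migrating carbon to the nitrogen at the transition state?

In this pair the lower barrier in electronic energy above the minimum at the reactant end of the path at ωB97M-V/def2-TZVP//B3LYP-D3(BJ)/def2-SVP in the gas phase goes with the longer C2-N4 distance at the transition state.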